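In `C[C:7](C#N)=[N+:9]=[N-:6].C[C:4](C1CC1)=[S:3]>>C[C@:7]1(C#N)[N:9]=[N:6][C@:4](C)(C2CC2)[S:3]1` the bonds to be made are C7-S3 and N6-C4. Neither exists in the drawn starting materials, and both appear in the drawn product. Two bonds already present change as well: C7-N9 and S3-C4 each drop to a single bond.

As drawn, from left to right, this step is a 1,3-dipolar cycloaddition of a diazo compound to a thiocarbonyl group.

Partner A is `C[C:7](C#N)=[N+:9]=[N-:6]`, which bears N6, C7 and N9, and partner B is `C[C:4](=[S:3])C1CC1`, which bears S3 and C4. Which groups sit on the reacting atoms? In partner A, C7 bears a methyl group and a cyano group, and N9 stands between C7 and N6. In partner B, C4 bears a methyl group and a cyclopropyl group and is doubly bonded to S3. The new bonds join C7 to S3 and N6 to C4, so a ring of five atoms closes: C7, N9, N6, C4 and S3.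

How long are the two new contacts at the saddle point? The optimised structure has C7-S3 at 2.47 Å and N6-C4 at 2.14 Å at the transition state. In the closed ring the same pairs show C7-S3 measuring 1.85 Å at the product end of the path and N6-C4 measuring 1.48 Å.

The charges are IAO charges and the bond orders are of Wiberg's kind, in the IAO basis, at B3LYP-D3(BJ)/def2-SVP. In those terms, how far has each new bond come, and does either run ahead of the other? The saddle point carries a C7-S3 bond order of 0.32 at the transition state and an N6-C4 bond order of 0.35. C7-S3 has covered 34% of the way to its product bond order, and N6-C4 has covered 35% of the way to its product bond order. N6-C4 and C7-S3 are about equally far along at the transition state, with a synchronicity of 0.98 at the transition state.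

What has become of the bonds that lose order? The calculation finds a C7-N9 bond order of 1.23 at the transition state, an S3-C4 bond order of 1.45 and an N9-N6 bond order of 2.26.

Does this balance between the new bonds last along the whole path? Along the path N6-C4 and C7-S3 change together, and the path runs in one stage.

Where does the saddle point lie between the starting materials and the product? The transition state is early: the two forming bonds have made 34% of their change in bond order on average at the transition state.

Which partner gives electrons on the way there? Partner A has given up 0.10 e of charge at the transition state, and partner B has taken up 0.10 e of charge at the transition state.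

How high is the climb? Here the level is ωB97M-V/def2-TZVP//B3LYP-D3(BJ)/def2-SVP in the gas phase, energies are told in electronic energy and a barrier is measured from the separated molecules, save where something else is named. The calculation gives a 9.1 kcal/mol barrier at ωB97M-V/def2-TZVP//B3LYP-D3(BJ)/def2-SVP in the gas phase, in electronic energy, above the separated molecules.

What does it cost to bend each partner into shape? The electronic distortion energy of partner A at B3LYP-D3(BJ)/def2-SVP in the gas phase, 17.8 kcal/mol, is larger than that of partner B, 6.5 kcal/mol. The 17.8 kcal/mol of electronic energy to distort partner A, the 6.5 kcal/mol of electronic energy to distort partner B and the electronic interaction energy of -18.7 kcal/mol between them add up to the barrier of 5.6 kcal/mol in electronic energy above the separated molecules at B3LYP-D3(BJ)/def2-SVP in the gas phase.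

Where does the step end, once the ring has closed? Computed, it ends with a reaction energy of -29.2 kcal/mol at ωB97M-V/def2-TZVP//B3LYP-D3(BJ)/def2-SVP in the gas phase, in electronic energy, between the separate, relaxed molecules of the two sides.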